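Where on its path does the saddle point of `O=[C:7]=[CH:2]Cl.CC(C)[CH:5]=[C:1]=O>>CC(C)[C@H:5]1[C:7](=O)[C@H:2](Cl)[C:1]1=O` lie, how does that go with the reaction energy, and does this step stand with its class?

C2-C1 and C7-C5 are the two bonds that have to be made, and none has to be broken: C2-C7 drops to a single bond, and C5-C1 drops to a single bond. The step drawn here, read from left to right, is a [2+2] cycloaddition of two ketenes to a cyclobutane-1,3-dione.

One ketene, `O=[C:7]=[CH:2]Cl`, has C7 as the carbon that carries the oxygen, doubly bound to C2, and C2 is its terminal carbon, with one hydrogen and one chlorine atom on it. The other ketene, `CC(C)[CH:5]=[C:1]=O`, has C1 as the carbon that carries the oxygen, doubly bound to C5, and C5 is its terminal carbon, with one hydrogen and an isopropyl group on it. In the reactants, C2-C7 and C5-C1 are the carbon-carbon double bonds of the ketenes, and each carbon that bears oxygen has two neighbours, the oxygen and the terminal carbon. Each new bond joins the terminal carbon of one ketene to the oxygen-bearing carbon of the other: C2-C1 links the carbon with the chlorine to the carbonyl carbon of the isopropyl ketene, and C7-C5 links the carbonyl carbon of the chlorine-bearing ketene to the carbon with the isopropyl group.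

The product `CC(C)[C@H:5]1[C:7](=O)[C@H:2](Cl)[C:1]1=O` holds a four-membered ring. Going round it, one meets C5, C7, C2 and C1, and C1 is bonded back to C5. C7 and C1 each keep their carbon-oxygen double bond, now as ring ketones, and they stand across the ring from each other; C2 and C5 stand across from each other as well. C2 still bears its chlorine atom and its hydrogen, and C5 still bears its isopropyl group and its hydrogen, and each of the two is drawn as a stereocentre. The isopropyl group puts a branched carbon, with two methyl groups and one hydrogen, next to C5. C1 and C7 bear nothing beyond their oxygen atoms and their ring neighbours.

A bond's progress is the share made of its change in Wiberg bond order from end to end of the path; the energies, electronic, in the gas phase, at B3LYP-D3(BJ)/def2-SVP, count from the complex of the two partners. 22.7 kcal/mol is the barrier, -27.8 kcal/mol the reaction energy. At the saddle point C2-C1 measures 1.78 Å (bond order 0.58) and C7-C5 measures 2.76 Å (bond order 0.12). At the saddle point the two forming bonds have come 38% of their way on the mean; its class, 68 steps computed alike, has a median of 39%, with eight of ten from 29% to 47%: this step lies inside that span. Up to a reaction energy of -27.8 kcal/mol, their median, these steps make up the more downhill half, with saddle points at a median of 33%; the other half at 43%: in this class the bonds have come less far at the saddle points of the more downhill steps; this step is of the more downhill half. Its class beside two others computed alike, in the order of their median reaction energies; each gives that median and the median of how far the bonds have come at the saddle points: 258 steps of the kind a 1,3-dipolar cycloaddition of an azomethine ylide to an alkene: -43.0 kcal/mol, 27%; this step's own class, 68 steps: -27.8 kcal/mol, 39%; 333 steps of the kind a cheletropic loss of carbon monoxide from a cyclic ketone to a diene: +28.4 kcal/mol, 58%. In 99 of every 100 steps of this step's class the bond that stands in C2-C1's place is further along at the saddle point than the one in C7-C5's, in 1 the other way round; in 0 the two are level or no call can be made; in this step C2-C1 is the further along.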